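In `C[N:9]1[C:7](=O)[CH2:8][C@H:3]1c1cccc(C(F)(F)F)c1>>C[N:9]=[C:7]=O.FC(F)(F)c1cccc([CH:3]=[CH2:8])c1`, a methyl group sits on N9, an oxygen is double-bonded to C7, and a phenyl ring with a trifluoromethyl group at its meta position sits on C3, next to the methylene carbon C8. As drawn, from left to right, this step is a [2+2] cycloreversion of a beta-lactam to an alkene and an isocyanate. The reactant `C[N:9]1[C:7](=O)[CH2:8][C@H:3]1c1cccc(C(F)(F)F)c1` is the beta-lactam, a cyclic amide with a four-membered ring. That ring runs from N9 through the carbonyl carbon C7 to C8, then to C3 and back to N9. Besides the aryl group, C3 carries one hydrogen, and it is the one stereocentre drawn in the molecule. C8 carries two hydrogens. N9 carries no hydrogen: its three bonds go to the methyl group, C7 and C3. On the product side stand two separate molecules. The isocyanate `C[N:9]=[C:7]=O` contains N9 and C7, and C7 is bound there to nitrogen and oxygen alone, by two double bonds. The alkene `FC(F)(F)c1cccc([CH:3]=[CH2:8])c1` contains C3 and C8, with C8 as its terminal carbon, and it has no stereocentre. Two bonds break, C8-C7 and C3-N9. C8-C3 rises to a double bond, and N9-C7 rises to a double bond.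

All energies are electronic energies in the gas phase; the geometries come from B3LYP-D3(BJ)/def2-SVP and stay the same at both levels; by reaction energy is meant the difference between the separate, relaxed molecules of the two sides. At M06-2X/def2-TZVP this step's reaction energy is 15.5 kcal/mol; at ωB97M-V/def2-TZVP it is 18.7 kcal/mol, a shift of +3.2 kcal/mol. Within the class, over 46 counted steps, the median shift is +2.5 kcal/mol and eight of ten fall between +1.6 kcal/mol and +3.2 kcal/mol; this step, one of those counted, lies at the upper end of that span. As to a further step of the class, add 2.5 kcal/mol to its reaction energy at M06-2X/def2-TZVP to estimate the one at ωB97M-V/def2-TZVP, usually to within 0.9 kcal/mol, that span's farthest reach from its median; such a margin covers the move from one level to the other and says nothing of the error left at the second. On this step: 15.5 kcal/mol plus 2.5 kcal/mol gives 18.0 kcal/mol; the value computed at ωB97M-V/def2-TZVP is 18.7 kcal/mol, a gap of 0.7 kcal/mol, inside the margin.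

How often such an estimate holds was counted on some computed cases of the class; for further cases it may hold less often.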